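The forecaster thought of a swap across one carbon-carbon bond on seeing the two structures. Let us draw what it looked at: `C[OH:6].C=[C:7](N)[C:9](=C)C>>C=[C:9](C)[O:6]C.C=[CH:7]N`. Partner A is `C[OH:6]`, which bears H6 and O6, and partner B is `C=[C:9](C)[C:7](=C)N`, which bears C7 and C9. Partner A has its hydroxyl hydrogen H6 on O6. In partner B the two inner carbons are joined by a single bond, C7 with the amino group and C9 with the methyl group, and each of them also carries a methylene end by a double bond. Now we read the labels across the arrow. Two bonds form, H6-C7 and O6-C9. Two bonds break, O6-H6 and C7-C9. On the right, C9 carries its methyl group, its methylene end and the methoxy group, and C7 carries its amino group, its methylene end and the former H6. The reacting atoms O6, H6, C7 and C9 form a ring of four atoms at the transition state.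

Let us walk through the forecaster's thinking before we look at any result. The forecaster reasoned that such a four-membered cycle would overlap poorly. It expected the barrier to come from that ring even with the bonds traded in rough balance. The amino group on C7 was thought to help, on the mistaken premise that it should let that carbon take the hydrogen as a proton-like species; in an enamine the nitrogen makes the far carbon of the double bond the nucleophilic one. The methyl group on C9 was thought to ease the partial positive character that should appear on that carbon. The forecaster argued that delivery of the hydrogen to the carbon bearing nitrogen would be an unfavourable mode. It judged that the terminal carbon would be the normal site of protonation. The forecaster reasoned that the departing vinyl carbon would find stabilization only by conjugation, which is probably mistaken, since a vinyl anion holds its lone pair in a σ orbital, out of conjugation with the double bond. It concluded that these drawbacks would outweigh the help of the substituents. On the geometry, the forecaster expected the hydrogen to stand midway in its transfer. It expected H6-C7 to be noticeably stretched from a normal bond. It expected O6-C9 to be the looser contact of the two. The forecaster reasoned that balanced energetics and a cyclic geometry should put the transition state at the middle of the path.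

We turn now to the calculation and fix the terms: barriers are counted from the complex of the two partners; unless something else is named they are given in electronic energy, in the gas phase, at M06-2X/def2-TZVP//B3LYP-D3(BJ)/def2-SVP. For this swap the calculation gives a 98.0 kcal/mol barrier in electronic energy above the complex of the two partners at M06-2X/def2-TZVP//B3LYP-D3(BJ)/def2-SVP in the gas phase. The blind forecast of 52.0 kcal/mol for the barrier in electronic energy above the complex of the two partners at M06-2X/def2-TZVP//B3LYP-D3(BJ)/def2-SVP in the gas phase lies 46.0 kcal/mol under the calculated value. Next on the board is the energy balance of the whole step, a 3.6 kcal/mol reaction energy in electronic energy between the minima at the two ends of the path at M06-2X/def2-TZVP//B3LYP-D3(BJ)/def2-SVP in the gas phase.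

Let us look at the saddle point itself. The path has a single stage, and the saddle point on it has a single imaginary frequency of 1320i cm-1. What moves in that mode? Of the stretching of the four forming and breaking bonds in the imaginary mode, H6-C7 makes up 66%, and of the stretching of the four forming and breaking bonds in the imaginary mode, O6-H6 makes up 33%. Of the stretching of the four forming and breaking bonds in the imaginary mode, O6-C9 makes up 1%, and of the stretching of the four forming and breaking bonds in the imaginary mode, C7-C9 makes up 1%.

Now the ring, bond by bond. The optimised structure has H6-C7 at 1.53 Å at the transition state. The forecast of 1.40 Å for H6-C7 is 0.13 Å shorter than the calculated value. For comparison we note H6-C7 at 1.10 Å at the product end of the path. At the carbon-oxygen contact the structure shows O6-C9 at 1.63 Å at the transition state. The forecast of 1.95 Å for O6-C9 is 0.32 Å longer than the calculated value. Beside it we write O6-C9 at 1.36 Å at the product end of the path. For the breaking bond to hydrogen we put O6-H6 at 0.97 Å at the reactant end of the path beside O6-H6 at 1.11 Å at the transition state. The carbon-carbon bond has C7-C9 at 1.49 Å at the reactant end of the path and C7-C9 at 2.06 Å at the transition state.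

A further convention goes on the board: by bond order is meant the Wiberg bond order in the IAO basis, by charge the IAO charge, at B3LYP-D3(BJ)/def2-SVP. The saddle point carries an H6-C7 bond order of 0.25 at the transition state and an O6-C9 bond order of 0.66. Next on the board we write an O6-H6 bond order of 0.52 and a C7-C9 bond order of 0.43. For the oxygen we write a charge of -0.54 e on O6 at the reactant end of the path and a charge of -0.33 e on O6 at the transition state. Beside them stand a charge of 0.02 e on C9 at the reactant end of the path and a charge of 0.21 e on C9 at the transition state. The remaining carbon has a charge of 0.13 e on C7 at the reactant end of the path and a charge of -0.10 e on C7 at the transition state.

How far has each bond come? H6-C7 stands at 26% of its change in bond order, and O6-H6 stands at 38% of its change in bond order. The hydrogen thus stands short of the midway point that was forecast, still nearer to O6. O6-C9 stands at 61% of its change in bond order, and C7-C9 stands at 59% of its change in bond order. O6-C9 is further along than H6-C7 at the transition state. By bond order, then, the forecast that O6-C9 would be the looser contact of the two does not hold. O6-C9 and C7-C9 are about equally far along at the transition state. On average the four forming and breaking bonds stand at 46% of their change in bond order at the transition state, with a synchronicity of 0.80 at the transition state. Where on the path does that put the saddle point? The blind forecast that the transition state would be central holds: this is a central transition state.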